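`COC(=O)C[C:7]1([C:9](=[O:3])[N-:8][Br:1])CCC1`

Trust nothing that cannot be read off the drawing, so begin there. The reactant holds a four-membered carbon ring. One ring atom, C7, carries no hydrogen; it bears a methylene group that leads to the ester group, and it bears the carbonyl carbon C9. C9 holds O3 by a double bond and N8 by a single one. N8 carries the formal negative charge, and its other neighbour is Br1. The step as drawn is `COC(=O)C[C:7]1([C:9](=[O:3])[N-:8][Br:1])CCC1>>COC(=O)C[C:7]1([N:8]=[C:9]=[O:3])CCC1.[Br-:1]`. The step drawn here, read from left to right, is a Hofmann rearrangement of an N-haloamide anion to an isocyanate and a halide ion. Set this against the drawing: C7-N8 forms, C7-C9 breaks, N8-Br1 breaks, and Br1 leaves as a bromide ion. C9 keeps O3 and N8, and C9-N8 rises to a double bond.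

Before a number is trusted, its terms need stating. The level is B3LYP-D3(BJ)/ma-def2-SVP (with p functions on hydrogen) in a conductor-like polarizable continuum model of water, the energies are given in electronic energy and a barrier is counted from the minimum at the reactant end of the path, unless something else is named; the geometries were optimised in that medium too. The bond orders are of Wiberg's kind, in the IAO basis.

Now the path, from the reactant end. How far does N8 stand from C7 at the first point worth inspecting, and what do C7-C9 and N8-Br1 hold there? Once 2% of the stretch of the path in which the bonds change lies behind, the electronic energy at B3LYP-D3(BJ)/ma-def2-SVP (with p functions on hydrogen) in a conductor-like polarizable continuum model of water has come to 5.6 kcal/mol above the minimum at the reactant end of the path; C7-N8 measures 2.37 Å (bond order 0.04), C7-C9 measures 1.59 Å (0.86), N8-Br1 measures 2.15 Å (0.83).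

Where, then, does the transition state lie? 36% of the stretch of the path in which the bonds change lies before the transition state. What do the three bonds hold at that spot? Once 36% of the stretch of the path in which the bonds change lies behind, the electronic energy at B3LYP-D3(BJ)/ma-def2-SVP (with p functions on hydrogen) in a conductor-like polarizable continuum model of water has come to 15.3 kcal/mol above the minimum at the reactant end of the path; C7-N8 measures 2.13 Å (bond order 0.24), C7-C9 measures 1.77 Å (0.53), N8-Br1 measures 2.55 Å (0.32). What does the climb cost? The calculation gives a barrier of 15.3 kcal/mol in electronic energy above the minimum at the reactant end of the path at B3LYP-D3(BJ)/ma-def2-SVP (with p functions on hydrogen) in a conductor-like polarizable continuum model of water. Beside it stands a barrier of 19.4 kcal/mol in electronic energy above the minimum at the reactant end of the path at ωB97M-V/def2-TZVP//B3LYP-D3(BJ)/ma-def2-SVP (with p functions on hydrogen) in a conductor-like polarizable continuum model of water.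

Two of the marked bonds meet at N8, C7-N8 and N8-Br1. Do they change together, or one after the other? Along the path C7-N8 lags behind N8-Br1. And where does each of the three reach the midpoint of its change? N8-Br1 reaches half of its change at 30% of the stretch of the path in which the bonds change; C7-C9 reaches half of its change at 40% of that stretch; C7-N8 reaches half of its change at 56% of that stretch. How much of the total change stands done at the transition state? The three forming and breaking bonds have made 43% of their change in bond order at the transition state, on average: by that measure (under 40% early, over 60% late) it is central; where it lies on the way, in per cent of the stretch, is another measure.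

Back to N8 once more: what is left of N8-Br1 at the next point, and what has C7-N8 become? Once 50% of the stretch of the path in which the bonds change lies behind, the electronic energy at B3LYP-D3(BJ)/ma-def2-SVP (with p functions on hydrogen) in a conductor-like polarizable continuum model of water has come to 10.0 kcal/mol above the minimum at the reactant end of the path; C7-N8 measures 1.99 Å (bond order 0.42), C7-C9 measures 1.92 Å (0.30), N8-Br1 measures 2.72 Å (0.09). From the point at 50% of that stretch the energy has 55.6 kcal/mol yet to fall to the minimum at the product end of the path. For the whole step the calculation has a reaction energy of -45.6 kcal/mol in electronic energy between the minima at the two ends of the path at B3LYP-D3(BJ)/ma-def2-SVP (with p functions on hydrogen) in a conductor-like polarizable continuum model of water.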